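Bonds to make and break in `C1COC([C:8](=[O:7])[SiH3:1])O1>>C1COC([C:8][O:7][SiH3:1])O1`: Si1-O7 forms and Si1-C8 breaks. As drawn, from left to right, this step is a 1,2-shift of silicon from carbon to oxygen in an acylsilane. The reactant is an acylsilane built on a 1,3-dioxolane. That ring has five members: two oxygens, two methylene carbons, and one carbon between the oxygens that carries a single hydrogen. The acyl carbon C8 is bonded to that ring carbon. In the reactant C8 also holds O7 by a double bond and the silyl group through Si1, which bears three hydrogens. Silicon passes from C8 to O7, and C8-O7 drops to a single bond. The product is a siloxycarbene: C8 is drawn with two bonds and no hydrogen, one to the ring carbon and one to O7. Both structures are neutral as drawn. Nothing was optimised in a solvent model: the gas-phase geometries are kept, and the energy in such a model is computed on them as they are; barriers are told in electronic energy, at B3LYP-D3(BJ)/def2-SVP; a barrier is counted from the reactant at its lowest located minimum. For this step the calculation gives a barrier of 40.3 kcal/mol in the gas phase and of 40.8 kcal/mol in a conductor-like polarizable continuum model of toluene; that makes a shift of +0.5 kcal/mol. Taking the 105 counted steps of the class together, this change of medium moves the barrier by +0.5 kcal/mol in the median; +0.1 kcal/mol to +0.9 kcal/mol covers eight of ten steps; this step is one of the counted; it lies within that span. Turning to a further step of this class, its barrier in the gas phase plus 0.5 kcal/mol stands for the one in the conductor-like model of toluene; the margin that goes with the estimate is 0.4 kcal/mol, the farthest that the span runs from its median; the margin tells how well the one medium's barrier can stand in for the other's, nothing on the continuum model's accuracy; with 0.4 kcal/mol of margin on 0.5 kcal/mol, eight cases of ten share the sign of the shift, while its size runs from +0.1 kcal/mol to +0.9 kcal/mol. For the step at hand, 40.3 kcal/mol plus 0.5 kcal/mol gives 40.8 kcal/mol, the very value computed in the conductor-like model of toluene, to the tenth; with nothing added the gap would be 0.5 kcal/mol. B3LYP-D3(BJ)/def2-SVP puts this step's gas-phase barrier too high: on the same geometries ωB97M-V/def2-TZVP gives 33.1 kcal/mol.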